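The forecaster could see the drawn structures, the list of bonds that change, and the method by which the step was to be treated; it could see no length, no bond order and no energy. The structures are these. The reactants are `C[CH:2]=[CH2:3]` and `C=C(C)[CH:5](C)[CH3:6]`, and the products are `C[CH2:2][CH3:3]` and `C=C(C)[C:5](C)=[CH2:6]`. In the second reactant C5 carries H5, a methyl group and an isopropenyl group, and its neighbour C6 is a methyl carbon that carries H6. In the first reactant C2 bears a methyl group and is doubly bonded to the methylene carbon C3. Between reactants and products two bonds break, C5-H5 and C6-H6, and two bonds form, C2-H5 and C3-H6. In the drawn structures C2-C3 drops to a single bond and C5-C6 rises to a double bond. The reacting atoms C2, C3, H6, C6, C5 and H5 form a ring of six atoms at the transition state.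

From these structures alone the forecaster reasoned toward a barrier by analogy. It thought of the unsubstituted transfer of two hydrogen atoms between a saturated and an unsaturated two-carbon molecule, which it expected to have a high barrier because two strong bonds from carbon to hydrogen would be stretched at once. The forecaster argued that H5 sits on a tertiary and allylic carbon, so that its bond to C5 should be weak. That weakness and the attraction between the two reactants were expected to bring the barrier below the parent value, and the forecaster thought that the substituents around C5 and C2 would give back part of this. For the hydrogen H6 the forecaster pictured an even division between its two carbon atoms as the reference. It reasoned that H6 should stay somewhat closer to C6 than to C3, because the weaker bond to H5 was expected to give way more readily. The forecaster also judged that the energy change would be small, since a conjugated diene with a disubstituted new double bond should be only slightly more stable than what is consumed. With a small energy change and both hydrogens expected near the middle of their transfers, the forecaster concluded that the transition state would be central.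

The RGD1 data set reports no path followed from this saddle point at a DFT level; it assigned the saddle point to this reaction with a trained classifier. The saddle point and the energies are the set's: electronic energies at B3LYP-D3/TZVP in the gas phase, each side as the set optimised it, each molecule on its own. Ours, at B3LYP-D3(BJ)/def2-SVP on the set's geometries, are the bond orders (Wiberg, IAO basis) and the IAO charges.

The geometry of the six-membered ring comes before the energies, and H6 is the hydrogen for which lengths were forecast. On the forming side the optimised saddle point has a C3-H6 distance of 1.52 Å at the transition state. The forecast of 1.45 Å for C3-H6 came out 0.07 Å too short, which counts as a hit. The bond that H6 gives up is the next to ask about, and here the structure shows a C6-H6 distance of 1.27 Å. For this breaking bond, the forecast of 1.33 Å for C6-H6 came out 0.06 Å too long, which counts as a hit. The other hydrogen completes the ring with a C2-H5 distance of 1.28 Å and a C5-H5 distance of 1.48 Å. Bond orders describe the same picture in another measure: the bond order of C2-H5 at the transition state, 0.56, is larger than that of C3-H6, 0.35, and the bond order of C6-H6 at the transition state, 0.60, is larger than that of C5-H5, 0.35. The two carbon-carbon bonds of the ring appear as C5-C6 with a bond order of 1.25 at the transition state and C2-C3 with a bond order of 1.32. Expressed as shares of the change between reactants and products, C2-H5 stands at 59% of its change in bond order, and C5-H5 stands at 62% of its change in bond order. For the hydrogen H6, C3-H6 stands at 36% of its change in bond order, and C6-H6 stands at 37% of its change in bond order. Over all four, on average the four forming and breaking bonds stand at 49% of their change in bond order. As to where the saddle point lies between the two sides, the blind forecast that the transition state would be central holds: the saddle point is central.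

The energies remain. The balance of the step is a reaction energy of -2.7 kcal/mol. The back reaction meets a reverse barrier above the separate products that comes to 47.0 kcal/mol. In the forward direction the calculation finds a barrier above the separate reactants that comes to 44.3 kcal/mol. On this height, the blind forecast of 40.0 kcal/mol for the barrier came out 4.3 kcal/mol too low.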